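The drawn reaction is `C(C)(=C)[C@H]1/C(=C\C(C)(C[CH:2]=[CH2:8])C)C(=O)CC1.C1([C:4]#[N+:7][O-:1])CCCCC1>>C1(CC[C@H](/C1=C\C(C[C@H:2]1[O:1][N:7]=[C:4]([CH2:8]1)C1CCCCC1)(C)C)C(=C)C)=O`. In kind, the step is a cycloaddition of a nitrile oxide to a terminal alkene. On the left, the substrate carries a cyclopentanone ring with an isopropenyl group on one ring carbon and an exocyclic double bond on the carbon next to the ketone. That double bond joins the ring to a CH attached to a carbon bearing two methyl groups, and a methylene links this carbon to the alkene carbon C2. Its partner C8 is the terminal methylene end. The cyclohexyl nitrile oxide has its cyclohexyl ring on C4, and C4 is joined through N7 to O1. On the right, C8 is bonded to C4 and C2 is bonded to O1, so two bonds form. The product has a new five-membered ring holding one oxygen and one nitrogen. The ketone and the isopropenyl group are drawn unchanged.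

The forecaster saw the structures, the bonds that change, the method and what was asked, and no number. The forecaster reasoned that both new bonds would form in the one step, to unequal extents. It expected the open terminal carbon C8 to bond readily, with carbon-carbon bonding doing the early work. It expected C2-O1 to be the longer contact, because C2 carries the chain with the quaternary carbon and the oxygen end of the dipole should bond later. On the barrier, the forecaster argued that the alkene would behave as a simple monoalkyl ethylene, since the carbon with the two methyl groups should cut it off from the enone. It thought the main cost would lie in bending the dipole and partly breaking its pi system. It reasoned that the strongly exothermic ring formation should help. It also expected dispersion contact between the two fairly large fragments to bring the barrier down.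

OrbMol v2 (a neural network potential) gave both geometries and energies. The potential imitates ωB97M-V/def2-TZVPD. A small network taught on like steps at the potential's target DFT level corrected geometries and energies alike. Gas-phase electronic energy is meant, counted from the separate molecules. Across the whole step the computation returns a -49.0 kcal/mol reaction energy between the separated, relaxed molecules of both sides. For the climb itself, it has a barrier of 12.6 kcal/mol. The blind forecast of 10.0 kcal/mol for the barrier turned out 2.6 kcal/mol too low. The barrier rests on one initial conformer.

Now the bonds themselves: GFN2-xTB yielded the Wiberg bond orders and the charges. The saddle point has C8-C4 with a bond order of 0.27 in the transition state and C2-O1 with a bond order of 0.19. The same structure has C8-C2 with a bond order of 1.68, C4-N7 with a bond order of 2.11 and N7-O1 with a bond order of 1.35.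

Lengths come next, with C8-C4 at 2.17 Å at the saddle point, set against C8-C4 measuring 1.51 Å at the product end of the path. The blind guess of 2.24 Å for C8-C4 at the saddle proved 0.07 Å too long. The carbon-oxygen bond has C2-O1 at 2.27 Å at the transition state, and the ring in the product has C2-O1 at 1.44 Å at the path's end. The blind guess of 2.40 Å for C2-O1 at the saddle turned out 0.13 Å too long.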